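The groups beside the moving part set the terms of this case, in `O=C(Nc1ccc2ccccc2n1)c1n[n:3][n:8](-[c:6]2[c:1]([Br:4])ccc[cH:5]2)[c:2]1[CH3:7]`, where N8-C6 joins a five-membered ring of carbon and nitrogen atoms to a six-membered ring of carbon atoms.
Around N8-C6, N3 is bare, C2 bears a methyl group, C5 bears a hydrogen and C1 bears a bromine. What happens here is a turn about the bond between two aromatic rings, through the flat form. An amide arm on the five-membered ring leads out to a fused ring system at its far end. Behind both energies and geometries stands OrbMol v2, which is a neural network potential.

The forecaster pictured the rings sitting close to perpendicular at the minimum, with the methyl group on C2 and the bromine on C1 kept apart and the electron cloud of the bromine held away from the lone pair on N3. Little conjugation seemed lost in that shape, for the electron-poor triazole was thought to overlap only weakly across this bond, and a small residual overlap together with the uneven ortho groups was taken to tilt the rings a little short of perpendicular. The flat form in question was judged the easier of the planar arrangements, as the methyl group faced only the small hydrogen on C5 and the bromine faced the bare N3, while the wide exterior angles of the five-membered ring splayed the neighbours apart. Even so, the forecaster charged that form with a clash between methyl and hydrogen and with a repulsive contact between the bromine and the nitrogen lone pair, only partly repaid by a weak attraction and by regained conjugation. Bending of both rings and stretching of the bond were counted as relief, and the distant amide and quinoline groups as spectators. On these grounds the forecaster committed to a moderate barrier.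

The calculation followed the turn about N8-C6 from the starting minimum across the saddle point to the final minimum. In the flat form C2 lines up with C5, and N3 with C1. The angle between the two ring planes moves from about 80° through 0° at the top of the barrier to about 80°. At the top of the barrier the dihedral angle C2-N8-C6-C1 comes to 180°. Where C2 passes C5, H7···H5 closes to 2.02 Å at the top of the barrier. Where N3 passes C1, N3···Br4 closes to 2.91 Å at the top of the barrier. N8-C6 runs from 1.42 Å in the starting form to 1.44 Å at the top of the barrier and to 1.42 Å in the final form. In the starting form the angle N8-C6-C5 is 119°, at the top of the barrier 118°, in the final form 119°. The forecast can now be set against these figures. For the twist at the start the guess, 80°, equals what was computed.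

Energies are gas-phase electronic energy, measured from the starting minimum, if nothing else is said. The rotation costs a climb of 12.9 kcal/mol in electronic energy to the saddle point and carries 14.5 kcal/mol as the free energy of activation at 298 K (Grimme's treatment of low modes). The path began from one initial conformer. The guess for the barrier in electronic energy, 7.0 kcal/mol, ended up 5.9 kcal/mol too low. The end lies at 0.1 kcal/mol in electronic energy against the start, which counts as level. In free energy at 298 K the end lies at -0.1 kcal/mol against the start. The potential approximates ωB97M-V/def2-TZVPD. Every figure in this account belongs to the single passage traced here, with the methyl group going by the hydrogen on C5. The passage with C2 facing C1 was not computed.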